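I begin with what the forecaster could see: the structures, the bonds that change, the level and the medium. It could see no number of the calculation. Here is the step: `Sc1c(cccc1C([N:1](C1CCCC1)[CH2:2])=O)C(C)C.COC(=O)[CH:4]=[CH2:8]>>C([CH:4][CH2:8][CH2:2][N:1](C(=O)c1cccc(C(C)C)c1S)C1CCCC1)(=O)OC`. In kind, the step is an addition of a carbon radical to an alkene that carries an acceptor group.

I read the drawing. C2 is a radical carbon, a methylene end on the amide nitrogen N1. N1 also carries a cyclopentyl ring. In the methyl acrylate, C8 is the terminal carbon and C4 bears the ester group. C2-C8 forms. C8-C4 becomes a single bond. In the product, C4 carries the radical.

Now the forecaster's reasoning. The forecaster reasoned that the lone pair on N1 would make the radical at C2 nucleophilic. It thought the amide carbonyl would take away part of that character. The acrylate should be an electron-poor partner. Polar charge transfer from the radical to the alkene should then lower the barrier. C2 and C8 should both be open to attack. The cyclopentyl group and the aryl ring were expected to cost little. The forecaster expected a strongly exothermic step. It inferred an early transition state with a long C2-C8 bond. It argued that reaching the transition state would mean giving up some weak contacts between the partners. That should raise the electronic barrier. A stiffer transition state should add a further penalty in free energy.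

I turn to the calculation. Behind the energies and geometries stands the neural network potential OrbMol v2. From here on, the zero is the complex of the two partners, in gas-phase free energy (298 K, 1 atm, low modes after Grimme).

I fix the balance of the step first. The computation yields a reaction energy that comes to -16.9 kcal/mol from the first minimum to the last. Then the height of the step: I write down a barrier that comes to 7.3 kcal/mol. The blind guess of 8.5 kcal/mol for the barrier lay 1.2 kcal/mol too high. The barrier counts from one arrangement and conformer of the partners, and a lower one is not ruled out.

Now the geometry, bond by bond. For the alkene bond I note C8-C4 of length 1.33 Å at the start of the path, C8-C4 at 1.36 Å at the transition state and C8-C4 at 1.48 Å at the path's product end. At the amide nitrogen I note N1-C2 at 1.37 Å in the path's first minimum, N1-C2 at 1.37 Å in the transition state and N1-C2 at 1.45 Å in the path's last minimum. The new bond is my final question. In the calculation it has C2-C8 measuring 1.54 Å at the path's end. One length of that bond remains. The optimised structure shows C2-C8 at 2.26 Å at the transition state. The forecast of 2.31 Å for C2-C8 proved 0.05 Å too long. The potential imitates ωB97M-V with def2-TZVPD.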